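`C[CH:7]([C:5]#N)[CH2:2][NH2:6]`

What does one extra methyl group on C2 do to the barrier of this fragmentation? Let us take it slowly, starting from the drawings. The hydrogen member is `C[CH:7]([C:5]#N)[CH2:2][NH2:6]`, and the methyl member is `C[CH:2]([NH2:6])[CH:7](C)[C:5]#N`. In the hydrogen member, C7 carries a methyl group and the cyano group, whose carbon is C5. Its neighbour C2 carries two hydrogens and the amino nitrogen N6. In the methyl member, a methyl group replaces one of those two hydrogens on C2, and everything else stands as before.

With labels, the hydrogen member reacts as `C[CH:7]([C:5]#N)[CH2:2][NH2:6]>>C[CH:7]=[CH2:2].N#[C:5][NH2:6]`, and the methyl member reacts as `C[CH:7]([C:5]#N)[CH:2](C)[NH2:6]>>C/[CH:7]=[CH:2]/C.N#[C:5][NH2:6]`. Read the changes off these drawings: N6-C5 forms, C7-C5 breaks and C2-N6 breaks. C7 and C2 end with a double bond between them. The reacting atoms C5, C7, C2 and N6 form a ring of four atoms at the transition state. The new group therefore sits directly on a reacting atom.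

From the structures, the forecaster reasoned that a methyl group on C2 would stabilize any partial positive charge and trigonal character appearing there. Next the forecaster argued that the trans alkene of the methyl member would be the more stable product and that the transition state should share part of that stabilization. It judged that the extra methyl group should add only a small penalty. Finally the forecaster concluded that the methyl member would have the lower barrier and estimated how far it would lie below the other.

Now to the calculation: the level is ωB97M-V/def2-TZVP//B3LYP-D3(BJ)/def2-SVP in the gas phase and the energies are given in electronic energy, unless something else is named; a barrier is counted from the minimum at the reactant end of the path. The blind forecast that the methyl member would have the lower barrier holds: the barrier in electronic energy above the minimum at the reactant end of the path at ωB97M-V/def2-TZVP//B3LYP-D3(BJ)/def2-SVP in the gas phase for the methyl member, 80.1 kcal/mol, is lower than that for the hydrogen member, 82.8 kcal/mol. On the size of the gap, the blind forecast of 2.0 kcal/mol for the gap by which the methyl member would lie below the other, both barriers taken in electronic energy above the minimum at the reactant end of the path at ωB97M-V/def2-TZVP//B3LYP-D3(BJ)/def2-SVP in the gas phase, came out 0.7 kcal/mol too small, which counts as a hit. Read from the hydrogen member to the methyl member, the barrier in electronic energy above the minimum at the reactant end of the path at ωB97M-V/def2-TZVP//B3LYP-D3(BJ)/def2-SVP in the gas phase of the methyl member lies 2.7 kcal/mol below that of the hydrogen member.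

The next thing to look at is each transition state, one bond at a time. By bond order is meant the Wiberg bond order in the IAO basis, by charge the IAO charge, at B3LYP-D3(BJ)/def2-SVP. The methyl group stands on C2. The bond to look at now is C2-N6, set beside C7-C5, the other bond that breaks. At the transition state of the hydrogen member, C7-C5 is less advanced than C2-N6, and at the transition state of the methyl member, C2-N6 is further along than C7-C5.

Then comes N6-C5, the one bond that forms. At the transition state of the hydrogen member, C2-N6 is less advanced than N6-C5, and at the transition state of the hydrogen member, C7-C5 is less advanced than N6-C5. N6-C5 is further along than C7-C5 at the transition state of the methyl member.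

Now set the two members side by side. The two members are about the same in the share of its change in bond order that N6-C5 has made, the share of its change in bond order that C7-C5 has made, the share of its change in bond order that C2-N6 has made, the charge on C5, the charge on C7 and the charge on N6, all at the transition state. As for the place of the saddle point on the path, the transition state is central in both members. What remains is the atom that carries the new group. The charge on C2 at the transition state of the hydrogen member, -0.15 e, is more negative than that at the transition state of the methyl member, 0.02 e.

Now the far end of the path, where the alkene and the second product stand apart. The reaction energy in electronic energy between the minima at the two ends of the path at ωB97M-V/def2-TZVP//B3LYP-D3(BJ)/def2-SVP in the gas phase for the hydrogen member, 19.4 kcal/mol, and that for the methyl member, 18.7 kcal/mol, are about the same.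

For a second look, the hydrogen member has a barrier for the hydrogen member of 74.0 kcal/mol in electronic energy above the minimum at the reactant end of the path at B3LYP-D3(BJ)/def2-SVP in the gas phase. The methyl member has a barrier for the methyl member of 71.3 kcal/mol in electronic energy above the minimum at the reactant end of the path at B3LYP-D3(BJ)/def2-SVP in the gas phase.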